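`[H]/N=[CH:8]/[O:4][C:1](=C)C`

On C8 of the reactant sit the hydrogen H8 and a doubly bonded nitrogen that carries one hydrogen of its own; O4 links C8 to C1, and C1 bears a methyl group and a methylene end joined to it by a double bond. The reaction as drawn is `[H]/N=[CH:8]/[O:4][C:1](=C)C>>C=[CH:1]C.N=[C:8]=[O:4]`. The steps of one class all share one pattern of changing bonds between the same elements; in this step a carbon-hydrogen bond forms, a carbon-hydrogen bond breaks, a carbon-oxygen bond breaks and a carbon-oxygen single bond becomes a double bond; the members are steps that start from one molecule, taken from two public data sets and computed anew. For the class it counts which bonds change and which of them share an atom, nothing else in the molecule; no member has more than 9 non-hydrogen atoms.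

What does the reactant look like as a whole? It is a single open chain with no ring, and no atom bears a formal charge. H8 stands three bonds from C1, by way of C8 and O4.

Which bonds change? C8-H8 breaks and C1-H8 forms; C1-O4 breaks, and C8-O4 rises to a double bond. At the saddle point C1, O4, C8 and H8 form a ring of four atoms.

What is new in the products? One molecule enters the step and two leave it. In propene, C1 now bears the former H8 where O4 stood. In isocyanic acid, C8 has no hydrogen left and bears two double bonds, one to nitrogen and one to O4.

The two barriers told here count from the minimum at the reactant end of the path; in this class one molecule passes through the saddle point; all at B3LYP-D3(BJ)/def2-SVP, geometries and harmonic frequencies too, as an ideal gas at 298.15 K and 1 atm. To the electronic barrier are added the changes in zero-point energy and thermal enthalpy and the entropy term, which is minus the temperature times the change in entropy. In free energy the barrier of this step reads 76.5 kcal/mol, in electronic energy 81.6 kcal/mol: they differ by the correction, -5.1 kcal/mol. -0.3 kcal/mol is the entropy term by itself: translation and nearly all rotation of the single molecule carry through to the saddle point unchanged. Over 63 counted steps of the class: a median correction of -4.1 kcal/mol, -5.7 kcal/mol to -2.8 kcal/mol for four in five; this step's correction lies inside that range. With only the electronic barrier of a further step in hand: take off 4.1 kcal/mol, keep 1.6 kcal/mol as margin; at least four of five counted steps lay inside. Here: 77.5 kcal/mol with the median correction, 76.5 kcal/mol by the calculation: 1.0 kcal/mol apart, inside the margin.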